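How close can somebody come to the barrier and the transition state of this step from the bare structures alone?

Let us begin with what the forecaster had in front of it. The forecaster could see the structures, the bonds that change, the level and the medium; it could see no number from the calculation. Take the step as drawn: `C1CC1[N+:3](=[CH2:7])[O-:1].COB(OC)[C:9]#[CH:4]>>COB(OC)[C:9]1=[CH:4][CH2:7][N:3](C2CC2)[O:1]1`. As drawn, from left to right, this step is a 1,3-dipolar cycloaddition of a nitrone to an alkyne. To name the two molecules, partner A is `[CH2:7]=[N+:3]([O-:1])C1CC1`, which bears O1, N3 and C7, and partner B is `[CH:4]#[C:9]B(OC)OC`, which bears C4 and C9.

Now read the drawing. In partner A, N3 carries a positive formal charge and O1 a negative one, the cyclopropyl group stands on N3, and C7 is the methylene end. In partner B, the boron group stands on C9, and C4 is the terminal carbon with its hydrogen. Two bonds form, C7-C4 and O1-C9. The product has a ring of five atoms: O1, N3, C7, C4 and C9. C7-N3 drops to a single bond. The triple bond between C4 and C9 is drawn double in the product.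

Now follow the reasoning of the forecaster. The forecaster pictured one transition state with both new bonds partly made. The forecaster judged that the empty orbital on boron would draw electron density away from C9. The forecaster then mistook that carbon for the better acceptor for O1, and supposed that C4 would keep the larger share of the filled orbital of the triple bond; in fact the empty orbital on boron makes the far carbon, C4, the electrophilic end. From its mistaken premise, the forecaster reasoned that both orbital interactions would point to the pairing as drawn. It expected this supposed match of the two ends to help the barrier, while the stiff linear triple bond should resist bending. The forecaster inferred a figure for the barrier from that balance.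

The lengths came next in its reasoning. The forecaster expected C7-C4 to run ahead because both carbons should carry large orbital coefficients. It expected O1-C9 to lag because the oxygen lone pair might interact loosely with boron. The forecaster reasoned that each distance would lie between a van der Waals contact and the final bond length. The forecaster concluded that a strongly exothermic step with so much bending of the triple bond would have its transition state in the central region of the path.

Now we can open the calculation. For all that follows, the level is B3LYP-D3(BJ)/def2-TZVP//B3LYP-D3(BJ)/def2-SVP in the gas phase, the energies are given in electronic energy and a barrier is counted from the complex of the two partners, unless something else is named. The path runs in one stage, and the saddle point on it carries a single imaginary frequency of 451i cm-1.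

Start with the new carbon-carbon bond, where the optimised structure has C7-C4 at 1.98 Å at the transition state. The forecast of 2.20 Å for C7-C4 turned out 0.22 Å too long. The path ends with C7-C4 at 1.50 Å at the product end of the path.

Then the carbon-oxygen bond, for which the saddle point has O1-C9 at 2.43 Å at the transition state. The forecast of 2.32 Å for O1-C9 turned out 0.11 Å too short, which counts as a hit. In the ring of the product the calculation has O1-C9 at 1.38 Å at the product end of the path.

How high is the climb to this saddle point? The calculation gives a barrier of 14.6 kcal/mol at B3LYP-D3(BJ)/def2-TZVP//B3LYP-D3(BJ)/def2-SVP in the gas phase, in electronic energy, above the complex of the two partners. The blind forecast of 14.0 kcal/mol for the barrier in electronic energy above the complex of the two partners at B3LYP-D3(BJ)/def2-TZVP//B3LYP-D3(BJ)/def2-SVP in the gas phase turned out 0.6 kcal/mol too low, which counts as a hit.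

What does it cost to bring each partner into shape? The electronic distortion energy of partner A at B3LYP-D3(BJ)/def2-SVP in the gas phase, 12.6 kcal/mol, is larger than that of partner B, 9.0 kcal/mol. Against that cost stands an electronic interaction energy of -20.3 kcal/mol between the two distorted partners at the transition state at B3LYP-D3(BJ)/def2-SVP in the gas phase. The step as a whole carries a -28.5 kcal/mol reaction energy at B3LYP-D3(BJ)/def2-TZVP//B3LYP-D3(BJ)/def2-SVP in the gas phase, in electronic energy, between the minima at the two ends of the path.

One question remains: how far have the bonds come at the saddle point? To answer it, bond orders are Wiberg bond orders in the IAO basis and charges are IAO charges, at B3LYP-D3(BJ)/def2-SVP. The computed structure has C7-C4 with a bond order of 0.46 at the transition state and O1-C9 with a bond order of 0.21. C7-C4 stands at 45% of its change in bond order, and O1-C9 stands at 19% of its change in bond order. On average the two forming bonds stand at 32% of their change in bond order. The blind forecast that the transition state would be central does not hold: the saddle point is early.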